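`CC(C)(C)[C:3](=[CH2:5])[CH-:6][N+:4]#[C:1]C>>CC(C)(C)[C:3]1=[CH:6][N:4]=[C:1](C)[CH2:5]1`

`C[C:1]#[N+:4][CH-:6][C:3](F)=[CH2:5]>>C[C:1]1=[N:4][CH:6]=[C:3](F)[CH2:5]1`

Each of the two reactions drawn here, read from left to right, is a 1,5-electrocyclisation of a C-vinyl nitrile ylide.

The tert-butyl member and the fluoro member share one reacting chain of five atoms, C5, C3, C6, N4 and C1, and one methyl group on C1. Each reactant is open-chain: a methylene end, C5, is double-bonded to C3; C3 is singly bonded to C6, a carbon with one hydrogen and a formal negative charge; C6 is bonded to N4, which bears the formal positive charge; and N4 is triple-bonded to C1. In both reactions one new bond forms, C1-C5, joining the two ends of the chain, and no bond breaks as drawn. C3-C5 drops to a single bond. C6-C3 rises to a double bond. C1-N4 drops to a double bond. The drawn products carry no formal charges. The one group that is changed stands on C3: a tert-butyl group in the tert-butyl member, a fluorine atom in the fluoro member. C3 takes no part in the new bond, and it is directly bonded to C5, which does. Each product is a neutral five-membered ring of four carbons and one nitrogen, with the methyl group on C1 and the changed group on C3.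

The geometries come from B3LYP-D3(BJ)/def2-SVP for both kinds of energy, the harmonic frequencies from the same level; the two barriers have the same kind of zero: the reactant at its lowest located minimum; the level and the medium stay the same throughout: B3LYP-D3(BJ)/def2-SVP, in the gas phase; no lower barrier is named where the two lie within 1.0 kcal/mol; for the free energies every molecule counts as an ideal gas at 1 atm and 298.15 K.

The tert-butyl member comes to a barrier of 12.6 kcal/mol in electronic energy, the fluoro member to one of 15.2 kcal/mol; the gap is 2.6 kcal/mol, and the lower barrier is the tert-butyl member's.

For the tert-butyl member the barrier in free energy is 13.3 kcal/mol, for the fluoro member it is 16.0 kcal/mol: the tert-butyl member has the lower barrier, by 2.7 kcal/mol.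

The tert-butyl member's barrier moves by +0.7 kcal/mol from electronic energy to free energy, the fluoro member's by +0.8 kcal/mol; with its sign, as the fluoro member's barrier less the tert-butyl member's, the gap reads +2.6 kcal/mol and then +2.7 kcal/mol: a move of 0.1 kcal/mol.

For the 121 pairs counted in this class, which 108 reactions make up, a single barrier moves by a median of 0.8 kcal/mol, the gap of a pair by a median of 0.4 kcal/mol, signs left aside; eight of ten gaps stay within 1.1 kcal/mol; taken over the 58 pairs whose gap is called in electronic energy: the same order in free energy in 43, the other order in 1, too close to call in 14; this pair is one of those counted.

As for a further pair of this class, the gap in free energy is estimated as the gap in electronic energy, plus or minus 1.1 kcal/mol in eight cases of ten; a barrier by itself moves by 0.8 kcal/mol in the median, at least twice as far as a gap (0.4 kcal/mol); none of these numbers says how accurate the harmonic treatment is.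

Worked on this pair: a move of 0.1 kcal/mol, within the allowance of 1.1 kcal/mol; the tert-butyl member has the lower barrier in electronic energy and in free energy alike: the order holds.

How often such an estimate holds was counted on some computed cases of the class; for further cases it may hold less often.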